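The forecaster had before it only the two drawn structures, the list of bonds that change, and the method to be used; no energy, distance or bond order from the calculation was available to it. The reactant is `C=[C:2]([C:6](C)=O)/[C:4](C)=[C:7](/C)N` and the product is `C=[C:2]=[C:4](C)[C:7](C)(N)[C:6](C)=O`. In the reactant the acetyl carbon C6 is attached to C2, which also carries a terminal methylene group. C2 is joined to C4, and C4 is double-bonded to C7, the carbon that bears the amino group and a methyl group. In the product C6 is attached to C7. The bond C6-C7 forms and the bond C6-C2 breaks. C4-C7 drops to a single bond, and C2-C4 rises to a double bond, which makes C2 the central carbon of an allene. The reacting atoms C2, C4, C7 and C6 form a ring of four atoms at the transition state.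

The forecaster pictured a migration in which C6 bridges C2 and C7 at the saddle point. It reasoned that the amino group on C7 would push electron density toward the carbonyl carbon, and that this should reduce the cost of the shift. The forecaster thought that the carbonyl group would let the migrating carbon accept bonding during the transfer. Against this, the forecaster argued that the reactant would give up its extended conjugation for an allene and a quaternary carbon. The forecaster concluded that the saddle point should therefore lie late on the path. The migrating carbon was expected to sit roughly midway, with the breaking bond stretched further than the forming one.

Geometry comes first. The optimised saddle point, characterised by a single imaginary frequency of 598i cm-1, has a C6-C7 distance of 2.13 Å at the transition state, against a C6-C7 distance of 1.56 Å at the product end of the path. On this forming bond, the blind forecast of 2.12 Å for C6-C7 at the transition state is 0.01 Å shorter than the calculated value and counts as a hit. The departing bond starts from a C6-C2 distance of 1.51 Å at the reactant end of the path and shows a C6-C2 distance of 2.09 Å at the transition state. The forecast of 2.20 Å for C6-C2 is 0.11 Å longer than the calculated value and counts as a hit.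

How far each bond has come is a question for the bond orders, and here the bond orders are of Wiberg's kind, in the IAO basis and the charges are IAO charges, at B3LYP-D3(BJ)/def2-SVP. The calculation finds a C6-C7 bond order of 0.33 at the transition state and a C6-C2 bond order of 0.35. Within the carbon backbone there are a C2-C4 bond order of 1.25 and a C4-C7 bond order of 1.19. Expressed as progress, C6-C7 has made 35% of its change in bond order, and C6-C2 has made 66% of its change in bond order. The two forming and breaking bonds have made 51% of their change in bond order on average. As to where the saddle point stands on the path, the blind forecast that the transition state would be late does not hold: the saddle point is central.

The energy remains. For what follows, the level is ωB97M-V/def2-TZVP//B3LYP-D3(BJ)/def2-SVP in the gas phase and the energies are given in electronic energy, unless something else is named; a barrier is counted from the minimum at the reactant end of the path. The step carries a 15.0 kcal/mol reaction energy in electronic energy between the minima at the two ends of the path at ωB97M-V/def2-TZVP//B3LYP-D3(BJ)/def2-SVP in the gas phase. Reaching the four-membered arrangement costs a 76.0 kcal/mol barrier in electronic energy above the minimum at the reactant end of the path at ωB97M-V/def2-TZVP//B3LYP-D3(BJ)/def2-SVP in the gas phase. The blind forecast of 38.0 kcal/mol for the barrier in electronic energy above the minimum at the reactant end of the path at ωB97M-V/def2-TZVP//B3LYP-D3(BJ)/def2-SVP in the gas phase lies 38.0 kcal/mol under the calculated value.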